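The bonds to track in `CS(=O)(=O)O[B:8](OS(C)(=O)=O)[CH2:1][C:9](C)=[O:2]>>CS(=O)(=O)O[B:8](OS(C)(=O)=O)[O:2][C:9](C)=[CH2:1]` are B8-O2, which forms, and B8-C1, which breaks. The step drawn here, read from left to right, is a 1,3-shift of boron from carbon to oxygen in an alpha-boryl ketone.

The reactant `C[C:9](=[O:2])[CH2:1][B:8](OS(C)(=O)=O)OS(C)(=O)=O` is a three-carbon ketone with boron on one of the carbons flanking the carbonyl. C9 is the carbonyl carbon: it carries a methyl group, the methylene carbon C1 and a double bond to O2. C1 has two hydrogens and is joined to C9 and to B8. B8 has three neighbours: C1 and one oxygen from each of two methanesulfonate groups. Each of those groups has a sulfur bearing a methyl group and two further oxygens, and its link to boron runs through the remaining oxygen. The molecule is neutral, and the drawing shows no formal charge anywhere. O2 has no bond to boron in the reactant; its one neighbour is C9.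

Four atoms carry the change: B8, C1, C9 and O2. Boron passes from C1 to O2. C1-C9 rises to a double bond, and C9-O2 drops to a single bond. Neither methanesulfonate group changes any bond, and the methyl group on C9 stays in place. No hydrogen moves in this step.

The product `[CH2:1]=[C:9](C)[O:2][B:8](OS(C)(=O)=O)OS(C)(=O)=O` has the new B8-O2 bond and a carbon-carbon double bond between C9 and the end methylene C1. O2 now bridges B8 and C9, C1 bears two hydrogens and no boron, and B8 has three oxygen neighbours.

On geometries from B3LYP-D3(BJ)/def2-SVP throughout: electronic energies in the gas phase, with barriers from the reactant at its lowest located minimum. The barrier of this step: 12.5 kcal/mol at M06-2X/def2-TZVP; 13.7 kcal/mol at ωB97M-V/def2-TZVP; the move, +1.2 kcal/mol. Eight of ten of the 41 steps of its class computed alike show a move between +0.1 kcal/mol and +1.0 kcal/mol, with a median of +0.5 kcal/mol: this step lies over the upper end of that span. A small median move, +0.5 kcal/mol: what counts on a next step of this class computed alike is the allowance, 0.5 kcal/mol around the barrier at M06-2X/def2-TZVP with the median added: it held in eight of ten or more of these steps. For this step the sum did not come within the allowance: 13.0 kcal/mol, 0.7 kcal/mol from its barrier at ωB97M-V/def2-TZVP; without the median added the miss is 1.2 kcal/mol; this step is itself among the 41 steps counted.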